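`C[Si](C)(C)/[C:2](=[CH:6]/[O:4][C:5](C)=O)[C:8](C)=[O:7]`

A trimethylsilyl group sits on C2, a methyl group on C8, a methyl group on C5 and one hydrogen on C6, in the reaction as drawn: `C[Si](C)(C)/[C:2](=[CH:6]/[O:4][C:5](C)=O)[C:8](C)=[O:7]>>C[Si](C)(C)/[C:2]([CH:6]=[O:4])=[C:8](\C)[O:7][C:5](C)=O`. The step drawn here, read from left to right, is a 1,5-shift of an acyl group between the two oxygens of an enol ester of a 1,3-dicarbonyl compound.

What is the reactant? Its reacting atoms form an open chain that runs O4, C6, C2, C8, O7. C6 and C2 share a carbon-carbon double bond. O4 joins C6 to an acetyl group, whose carbonyl carbon is C5. C8 is a ketone carbon, double-bonded to O7 and bearing its methyl group. As drawn, O4 and C8 stand on the same side of the double bond between C6 and C2. Neither side of the reaction carries a formal charge.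

Which bonds are made and lost? The acetyl group changes oxygen atoms: O4-C5 breaks and O7-C5 forms. C5 keeps its methyl group and its own carbonyl oxygen, which takes no part in the bond changes.

What becomes of the chain between the two oxygens? Four bonds change their order in the same step. C6-O4 rises to a double bond, and C8-C2 rises to a double bond. O7-C8 drops to a single bond, and C2-C6 drops to a single bond.

What is new in the product? C6 is now an aldehyde carbon. O7 now carries the acetyl group as the oxygen of an enol ester, and its carbon, C8, is double-bonded to C2, which still bears the trimethylsilyl group. As drawn, O7 and C6 stand on the same side of this double bond.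

Both barriers count from the reactant at its lowest located minimum, at B3LYP-D3(BJ)/def2-SVP in the gas phase, with geometries and harmonic frequencies of that level; in this class one molecule passes through the saddle point. Added here is the change in zero-point energy, the energy that a molecule's vibrations keep even at absolute zero. A correction of -0.6 kcal/mol leads from 18.7 kcal/mol in electronic energy to 18.1 kcal/mol with zero-point energy. In the 213 reactions counted for this class the median correction is -0.5 kcal/mol, four in five from -0.9 kcal/mol to -0.3 kcal/mol. A margin of 0.4 kcal/mol around the electronic barrier less 0.5 kcal/mol took in at least four in five of these reactions: keep it for a further reaction. Here: 18.7 kcal/mol less 0.5 kcal/mol leaves 18.2 kcal/mol, against 18.1 kcal/mol computed: 0.1 kcal/mol apart, inside the margin.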